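The bonds to be made and broken are named by the atom labels of the reaction as drawn: `[Cl:6][C:7][Cl:5].CC(=O)[C:3]#[C:9][Si](C)(C)C>>CC(=O)[C:3]1=[C:9]([Si](C)(C)C)[C@@:7]1([Cl:6])[Cl:5]`. The step drawn here, read from left to right, is an addition of a singlet carbene to an alkyne (a cyclopropene forms).

Two bonds have to be made, C7-C3 and C7-C9. The drawn structures show none to be broken outright. C3-C9 is a triple bond in the alkyne and a double bond in the product. All the new bonding centres on C7, the carbon of dichlorocarbene, `[Cl:6][C:7][Cl:5]`. That partner has three atoms: C7 with Cl5 and Cl6 on it and no other substituent. C7 carries two single bonds and no formal charge.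

The other partner, `CC(=O)[C:3]#[C:9][Si](C)(C)C`, is a ketone with the alkyne joined directly to its carbonyl carbon. The two alkyne carbons carry different groups. C3 bears the acetyl group, made up of a carbonyl carbon with its oxygen and a methyl group. C9 bears the trimethylsilyl group, a silicon with three methyl groups on it. Neither alkyne carbon has a hydrogen. Neither reactant has a ring, and neither has a formal charge.

Every atom of the two reactants ends up in the one product, and nothing leaves. The carbonyl group and the silicon-methyl bonds stay off the list of bonds that change. What is new in `CC(=O)[C:3]1=[C:9]([Si](C)(C)C)[C:7]1([Cl:6])[Cl:5]` is a three-membered ring of C3, C7 and C9, with the double bond between C3 and C9 inside it. C3 keeps the acetyl group, C9 keeps the trimethylsilyl group, and C7 is now a ring carbon bearing Cl5 and Cl6.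

Both barriers are electronic energies in the gas phase, counted from the complex of the two partners, on geometries from B3LYP-D3(BJ)/def2-SVP. The barriers here count from the complex to which the two molecules first bind: at B3LYP-D3(BJ)/def2-SVP it lies 8.1 kcal/mol below them, and from them the barrier would read -7.0 kcal/mol, a negative number. Keep basis-set superposition in mind: with a double-zeta basis, partners that sit close use each other's basis functions, so the complex and the saddle point both come out a few kcal/mol too low relative to the separated molecules. At B3LYP-D3(BJ)/def2-SVP this step's barrier is 1.1 kcal/mol, at B3LYP-D3(BJ)/def2-TZVP 1.7 kcal/mol: a move by +0.6 kcal/mol. Over 111 steps of the class, computed alike, that change has a median of +0.6 kcal/mol; its middle eight tenths run from 0.0 kcal/mol to +1.1 kcal/mol: this step lies inside that span. In eight of ten or more of these steps the class's median, added to the barrier at B3LYP-D3(BJ)/def2-SVP, gave the barrier at B3LYP-D3(BJ)/def2-TZVP to within 0.6 kcal/mol: on a next step of the class computed alike allow for that much. For this step the sum is 1.7 kcal/mol and the barrier at B3LYP-D3(BJ)/def2-TZVP 1.7 kcal/mol: 0.0 kcal/mol apart, within the allowance; taken as it is, the barrier at B3LYP-D3(BJ)/def2-SVP misses that at B3LYP-D3(BJ)/def2-TZVP by 0.6 kcal/mol; this step is itself among the 111 steps counted.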